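How high is the barrier when a cobalt hydride hands its hydrogen to the alkene it holds? The step reads `[CoH:1]<-1(<-[P:5](c2ccccc2)(c2ccccc2)c2ccccc2)(<-[CH2:4]=[CH:3]1c1ncnc2n(Cc3ccccc3)cnc12)(<-[C-]#[O+])<-[C-]#[O+]>>[Co:1]([C@H:3]([CH3:4])c1c2ncn(c2ncn1)Cc1ccccc1)(<-[C-]#[O+])(<-[P:5](c1ccccc1)(c1ccccc1)c1ccccc1)<-[C-]#[O+]`. Here Co1 carries H1 and holds the alkene C3-C4 side-on, and C3 bears a purine ring with a benzyl group on it. The ligands of Co1 at the start include triphenylphosphine and two carbon monoxide ligands. The step is a hydride shift from cobalt to the end carbon of a bound alkene. At the start the alkene is already lined up with the bond from Co1 to H1. Behind energies and geometries stands the neural network potential OrbMol v2; OrbMol v2 aims to copy ωB97M-V/def2-TZVPD, and a small network taught at this level on like steps corrected both geometries and energies. C4-H1 forms while Co1-H1 and Co1-C4 turn into an agostic contact. The drawing omits it, but at the end H1 and C4 are still held by Co1, an agostic contact. This is one step of the cycle, from a complex treated as already formed. At the start P5 stands beside H1 on Co1, and at the end it still stands beside H1.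

The forecaster was given the drawing, the kind of step, the method and a note on the starting form, but no number. The forecaster reasoned that no ligand had to leave and that the step mainly carried H1 across from Co1 to C4, which it judged an easy move. It reasoned that the nondirectional bonding of hydrogen let H1 stay in touch with Co1 and C4 at once, keeping the barrier modest. It expected the electron-poor purine ring to make the alkene a good acceptor and C4 receptive to a hydride, yet also to hold the alkene more firmly, at a little extra cost. It judged that the triphenylphosphine beside H1 added some crowding and that the carbon monoxide ligands left the hydride less eager. For the end of the step, it reasoned that the product was unsaturated, with a vacant site that only a weak contact could partly fill, and that the alkene had lost its conjugation with the ring. It expected the ring's support of the metal-bound carbon to bring the two ends near balance, slightly uphill. At the transition state it expected Co1-H1 to be only modestly stretched and C4-H1 to be still long, the mark of a somewhat early process.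

The measure is gas-phase electronic energy, from the starting minimum. The calculation gives a climb of 1.8 kcal/mol to the saddle point. The path was traced from one starting conformer. The step ends 7.3 kcal/mol below its start, which leaves 9.1 kcal/mol for the reverse step. For the barrier the forecast came to 10.0 kcal/mol, 8.2 kcal/mol too high. For the end minus the start the forecast came to 3.0 kcal/mol, 10.3 kcal/mol too high.

Now the bonds. C4-H1 is 1.68 Å in the transition state and 1.16 Å in the second minimum. The forecast of 1.68 Å for C4-H1 at the saddle met the computed value. Co1-H1 moves from 1.48 Å in the first minimum to 1.49 Å at the saddle point and to 1.74 Å in the second minimum. The guess for Co1-H1 at the saddle, 1.54 Å, ended up 0.05 Å too long. Co1-C4 goes from 2.16 Å through 2.11 Å at the transition state to 2.20 Å. In the first minimum C3-C4 is 1.37 Å, at the saddle point 1.40 Å, in the second minimum 1.49 Å. Co1-C3 is 2.07 Å at the transition state and 1.99 Å in the second minimum. Co1-P5 is 2.16 Å in the first minimum, 2.22 Å at the saddle and 2.22 Å in the second minimum, and the angle C3-Co1-H1 measures 89° at the transition state.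

A few notes for your own reading of the step follow. In one direction, forward or back, the barrier is near the method's error. Zero-point energy is missing from the electronic energies, and a hydrogen moves in this step. All three points were calculated as singlets. Forms with the ligands rearranged were not computed. No other reactive group of the molecule was tried.

The drawing fixed which carbon ends on cobalt, and the calculation did not choose it.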